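Question: for the reaction `CC(O)/[C:9](C)=[N:7]/[C:2](C)(C)[CH3:8]>>CC(O)[C:9](C)([N:7]=[C:2](C)C)[CH3:8]`, how high is the barrier and where does the transition state lie on the path?

Answer: at the reactant end of the path stands `CC(O)/[C:9](C)=[N:7]/[C:2](C)(C)[CH3:8]`. N7 carries a double bond to C9 and a single bond to C2. C2 carries three methyl groups, and one of them is C8. C9 carries one methyl group and a carbon that bears a hydroxyl group and a further methyl group. At the other end stands `CC(O)[C:9](C)([N:7]=[C:2](C)C)[CH3:8]`. There C2 carries two methyl groups and a double bond to N7, while C9 has four single bonds: to N7, to C8, to its original methyl group and to the carbon with the hydroxyl group. Comparing the two drawings, the methyl group C8 has moved from C2 to C9. C8-C9 forms and C2-C8 breaks. C2-N7 rises to a double bond and C9-N7 drops to a single bond. None of these four bonds touches the hydroxyl group or the carbon that carries it. One bond forms and one breaks, and at the transition state the reacting atoms C2, N7, C9 and C8 form a ring of four atoms.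

From here on the path itself is the subject. In all that comes now, the level is B3LYP-D3(BJ)/def2-SVP in the gas phase and the energies are given in electronic energy, unless something else is named; a barrier is counted from the minimum at the reactant end of the path. By bond order is meant the Wiberg bond order in the IAO basis. The atoms to look at on the climb are C8, C2 and C9. 24% into the stretch of the path in which the bonds change, the electronic energy at B3LYP-D3(BJ)/def2-SVP in the gas phase stands at 90.0 kcal/mol above the minimum at the reactant end of the path; C8-C9 is 2.25 Å long (bond order 0.11), C2-C8 is 1.90 Å long (0.76).

Where does the transition state lie? The transition state lies at 49% of the stretch of the path in which the bonds change. How high is the barrier? The calculation gives a 99.2 kcal/mol barrier in electronic energy above the minimum at the reactant end of the path at B3LYP-D3(BJ)/def2-SVP in the gas phase. Beside it stands a 97.3 kcal/mol barrier in electronic energy above the minimum at the reactant end of the path at ωB97M-V/def2-TZVP//B3LYP-D3(BJ)/def2-SVP in the gas phase. What lengths and bond orders do C8-C9 and C2-C8 have at the transition state? 49% into the stretch of the path in which the bonds change, the electronic energy at B3LYP-D3(BJ)/def2-SVP in the gas phase stands at 99.2 kcal/mol above the minimum at the reactant end of the path; C8-C9 is 2.11 Å long (bond order 0.36), C2-C8 is 2.10 Å long (0.42). How far have the bond changes come at that point? Judged by how far the bond changes have come at the transition state, 47% on average (under 40% early, over 60% late), the transition state is central; the per cent of the stretch says where it lies on the way, which is another measure. The path has a single stage.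

Then the bond to look at is C8-C9, with C2-C8 beside it. 100% into the stretch of the path in which the bonds change, the electronic energy at B3LYP-D3(BJ)/def2-SVP in the gas phase stands at 69.9 kcal/mol above the minimum at the reactant end of the path; C8-C9 is 1.75 Å long (bond order 0.91), C2-C8 is 2.37 Å long (0.03). The point at 100% of that stretch is not the path's end: its energy stands 75.0 kcal/mol above the minimum at the product end of the path. The calculation finds a -5.1 kcal/mol reaction energy in electronic energy between the minima at the two ends of the path at B3LYP-D3(BJ)/def2-SVP in the gas phase.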